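What happens to this azide on a six-membered ring with one nitrogen, and how high is the barrier for it?

The bonds to make and break can be read off the labelled reaction: `C[Si](C)(C)Cc1ccc[n:6][c:1]1[N:3]=[N+:4]=[N-:7]>>C[Si](C)(C)Cc1ccc[n:6]2[c:1]1[n:3][n:4][n:7]2`. One bond has to be made, N6-N7, between the ring nitrogen N6 and the terminal azide nitrogen N7. None has to be broken: every connection in the reactant is still there in the product.

Now walk along the atoms as drawn. The azide is attached to the ring at C1 through N3. N4 stands in the middle of the azide and bears a formal plus charge, and N7 stands at its end and bears a formal minus charge. N4-N7 is drawn as a double bond in the reactant. C1 is also bonded to N6, its neighbour in the ring, so the chain N6, C1, N3, N4, N7 needs one link to close.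

Closing that link gives the product a five-membered ring of four nitrogens and one carbon, fused to the six-membered ring along the edge that N6 and C1 share. N6 has two bonded neighbours in the reactant, C1 and a ring carbon, and N7 becomes its third. C1-N3, drawn as a single bond in the reactant, gains double-bond character. The product is drawn with no formal charges at all.

The trimethylsilylmethyl group stands on the other ring neighbour of C1, and none of its bonds change. The whole change is one step, from the reactant over one saddle point to the product. What remains to ask is how high that saddle point stands.

No structure was relaxed in a solvent: each number there rests on single points at the gas-phase geometries and is set against the gas phase; energies are electronic, at B3LYP-D3(BJ)/def2-SVP, the barrier counted from the minimum at the reactant end of the path; 0.5 kcal/mol or less counts as about the same. For the closure of N6-N7 the calculation finds a barrier of 18.7 kcal/mol in the gas phase. In acetonitrile the conductor-like model lowers the barrier by 0.4 kcal/mol and SMD lowers it by 1.0 kcal/mol: the first counts as about the same as in the gas phase. In toluene the conductor-like model lowers the barrier by 0.1 kcal/mol and SMD lowers it by 0.7 kcal/mol: the first counts as about the same as in the gas phase. Acetonitrile and toluene leave the barrier about where the other does, 0.3 kcal/mol apart, both in the conductor-like model. Charges are IAO charges. The labelled atoms are the ring nitrogen N6, the ring carbon C1 that carries the azide, and the azide nitrogens N3, N4 and N7; at them N6-N7 forms, C1-N3 gains double-bond character and N4-N7 changes its bond order. The labelled atoms bear 0.35 e less charge, whatever its sign, at the transition state than at the reactant end of the path. Take 100 steps computed alike whose labelled atoms bear over 0.10 e less charge, signs aside, at the transition state: acetonitrile in the conductor-like model lowers the barrier in 31 of them, leaves it about the same in 35 and raises it in 34; this step is among the 35 with about the same barrier; in SMD acetonitrile lowers this step's barrier.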